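`C1C[C@H:1]([CH:5]2CC2)[O:8]1`

Three atoms form the ring in which the bonds change at the saddle point: C1, C5 and H1. In the starting material `C1C[C@H:1]([CH:5]2CC2)[O:8]1`, C1 is a carbon of the four-membered ring and sits next to O8. It carries H1 and the cyclopropyl group, which is attached through C5. The whole step is `C1C[C@H:1]([CH:5]2CC2)[O:8]1>>C1C[C-:1]=[O+:8]1.C1C[CH2:5]1`. Reading the structures, H1 moves from C1 to its neighbour C5. C1-H1 breaks, C5-H1 forms, and C5-C1 breaks. The molecule comes apart into two fragments. One is plain cyclopropane, `C1CC1`. The other is `[C-:1]1=[O+:8]CC1`, the four-membered ring, in which C1 is drawn with a negative charge, O8 with a positive charge, and C1-O8 rises to a double bond.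

The saddle point and the minima on both sides of it were optimised at B3LYP-D3(BJ)/def2-SVP. The other levels are single points on those structures. For a chemist who only wants to know what such a fragmentation costs, three questions are open. How high is the climb to the saddle point? What does the dispersion term do to that number? And how does the number move when this level is exchanged for another?

One convention comes ahead of the energies: what follows is electronic energy at B3LYP-D3(BJ)/def2-SVP in the gas phase wherever nothing else is named, with each barrier counted from the minimum at the reactant end of the path. For the climb the calculation gives a barrier of 86.2 kcal/mol in electronic energy above the minimum at the reactant end of the path at B3LYP-D3(BJ)/def2-SVP in the gas phase. The two fragments are reached with a reaction energy in electronic energy between the minima at the two ends of the path at B3LYP-D3(BJ)/def2-SVP in the gas phase that comes to 66.5 kcal/mol.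

Next comes the same method with the dispersion term left out, where the calculation gives a barrier of 86.1 kcal/mol in electronic energy above the minimum at the reactant end of the path at B3LYP/def2-SVP//B3LYP-D3(BJ)/def2-SVP in the gas phase. According to the calculation, at B3LYP-D3(BJ)/def2-SVP, in electronic energy, the D3(BJ) dispersion term moves the barrier, counted from the minimum at the reactant end of the path, by 0.1 kcal/mol, which counts as about the same. Between the two ends of the path this level gives a reaction energy in electronic energy between the minima at the two ends of the path at B3LYP/def2-SVP//B3LYP-D3(BJ)/def2-SVP in the gas phase that comes to 65.0 kcal/mol.

The remaining level brings another method and another basis set, and there the calculation gives a barrier of 90.6 kcal/mol in electronic energy above the minimum at the reactant end of the path at ωB97M-V/def2-TZVP//B3LYP-D3(BJ)/def2-SVP in the gas phase. For the two ends of the path it gives a reaction energy in electronic energy between the minima at the two ends of the path at ωB97M-V/def2-TZVP//B3LYP-D3(BJ)/def2-SVP in the gas phase that comes to 62.8 kcal/mol. Set against the level of the geometry, the calculation finds that going from B3LYP-D3(BJ)/def2-SVP to ωB97M-V/def2-TZVP//B3LYP-D3(BJ)/def2-SVP, in electronic energy in the gas phase, raises the barrier, counted from the minimum at the reactant end of the path, by 4.3 kcal/mol.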